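`N#Cc1cccc([C@:7]23O[C@H:9]([CH:3]=[CH:1]2)[C:4](C(F)(F)F)=[C:2]3C(F)(F)F)c1`

A: As a first thought the forecaster pictured an oxygen bridge spanning C7 and C9.

B: Let me see the structures.

A: Here is the step as drawn: `N#Cc1cccc([C@:7]23O[C@H:9]([CH:3]=[CH:1]2)[C:4](C(F)(F)F)=[C:2]3C(F)(F)F)c1>>N#Cc1cccc(-[c:7]2o[cH:9][c:4](C(F)(F)F)[c:2]2C(F)(F)F)c1.[CH:1]#[CH:3]`.

A: As drawn, from left to right, this step is a retro-Diels-Alder loss of an alkyne from a 7-oxanorbornadiene to a furan.

B: What is joined to what?

A: C7 carries the aryl ring with its cyano group, the bridging oxygen, C1 and C2. C9 carries a hydrogen, the same oxygen, C3 and C4. C1 and C3 share one double bond. C2 and C4 share the other, and each of those two atoms bears a trifluoromethyl group.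

B: And which bonds go?

A: C7-C1 and C9-C3 break, so C1 and C3 leave as the alkyne. The five-membered ring of oxygen, C7, C2, C4 and C9 stays behind as the furan.

B: What did the forecaster make of the height of the climb, with only these drawings to go on?

A: The forecaster reasoned that the furan ring and the triple bond would be set against the loss of two single bonds. It reasoned that opening the bicycle should lower the barrier, while the trifluoromethyl groups should raise it slightly.

B: And the two breaking bonds?

A: The forecaster reasoned that the aryl group on C7 should delocalize the partial radical or cationic character developing there, so C7-C1 should be the longer of the two. Both bonds should stretch well beyond a normal single bond and stop short of separation, and that should put the saddle point in a central position.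

B: How many stages does the path take?

A: The path has a single stage.

B: How high does it climb?

A: Unless something else is named, an energy here is an electronic energy at M06-2X/def2-TZVP on geometries from B3LYP-D3(BJ)/def2-SVP in the gas phase, and a barrier is counted from the minimum at the reactant end of the path. The calculation arrives at a barrier of 35.5 kcal/mol in electronic energy above the minimum at the reactant end of the path at M06-2X/def2-TZVP//B3LYP-D3(BJ)/def2-SVP in the gas phase. The blind forecast of 30.0 kcal/mol for the barrier in electronic energy above the minimum at the reactant end of the path at M06-2X/def2-TZVP//B3LYP-D3(BJ)/def2-SVP in the gas phase came out 5.5 kcal/mol too low.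

B: And the two ends of the path?

A: They stand apart by a 5.3 kcal/mol reaction energy in electronic energy between the minima at the two ends of the path at M06-2X/def2-TZVP//B3LYP-D3(BJ)/def2-SVP in the gas phase.

B: Take C7-C1 now.

A: The optimised structures have a C7-C1 distance of 1.55 Å at the reactant end of the path and then a C7-C1 distance of 2.19 Å at the transition state. The forecast of 2.25 Å for C7-C1 came out 0.06 Å too long, which counts as a hit.

B: And its partner, C9-C3?

A: Here the same structures have a C9-C3 distance of 1.55 Å at the reactant end of the path and then a C9-C3 distance of 2.06 Å at the transition state. The forecast of 2.15 Å for C9-C3 came out 0.09 Å too long, which counts as a hit.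

B: What do the bond orders say about the saddle point?

A: The charges are IAO charges and the bond orders are of Wiberg's kind, in the IAO basis, at B3LYP-D3(BJ)/def2-SVP. The breaking pair shows a C7-C1 bond order of 0.36 at the transition state and a C9-C3 bond order of 0.43.

B: What about the ring that stays, and the unit that leaves?

A: Around the oxygen-bearing carbons, the computed saddle point has a C7-C2 bond order of 1.24 and a C4-C9 bond order of 1.25. Between the two trifluoromethyl-bearing carbons stands a C2-C4 bond order of 1.49, and the leaving unit has a C3-C1 bond order of 2.47.

B: How far have the breaking bonds come?

A: C7-C1 has made 62% of its change in bond order, and C9-C3 has made 55% of its change in bond order. The two breaking bonds have made 59% of their change in bond order on average, with a synchronicity of 0.94 at the transition state. The blind forecast that the transition state would be central holds: the saddle point is central.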